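Bonds to make and break in `O=[S@:5]1[O:2][CH2:4][CH:1]=[CH:6][C@H:8]1C1CCCC1>>O=[S:5]=[O:2].C1CCC(/[CH:8]=[CH:6]/[CH:1]=[CH2:4])C1`: C8-S5 and C4-O2 break, and no atom pair that starts unbonded ends up bonded. Everything else is a change of order between neighbours.

Left side first. It is a six-membered ring, running S5, O2, C4, C1, C6, C8 and back to S5. S5 carries a second oxygen, unlabelled, by a double bond, and is a stereocentre. C8 is the other stereocentre and bears the cyclopentyl ring and one hydrogen. C4 is a methylene group between O2 and C1. C1 and C6 hold the one carbon-carbon double bond of the ring.

Right side: two molecules, neither with a formal charge, like the ring. One is sulfur dioxide: S5, O2 and the unlabelled oxygen. The other is a diene, with the chain C4, C1, C6, C8 and the cyclopentyl ring on C8.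

Now walk round the ring, bond by bond. C8-S5 breaks and C8-C6 rises to a double bond. C6-C1 drops to a single bond and C1-C4 rises to a double bond. C4-O2 breaks and O2-S5 rises to a double bond. Drawn with arrows, that is three electron pairs moving round the ring. C4 and C8, saturated carbons on the left, are the two termini of the diene on the right. Both stereocentres are gone on the right, and across C8-C6 the cyclopentyl ring and C1 are drawn trans. All six bond changes belong to one step. At its transition state the reacting atoms form a ring of six atoms, and the shape is endo.

How high is that saddle point?

No structure was relaxed in a solvent: each number there rests on single points at the gas-phase geometries and is set against the gas phase; energies are electronic, at B3LYP-D3(BJ)/def2-SVP, the barrier counted from the minimum at the reactant end of the path; 0.5 kcal/mol or less counts as about the same. For this ring opening the calculation gives a barrier of 20.3 kcal/mol in the gas phase. In the conductor-like model acetonitrile lowers the barrier by 1.0 kcal/mol and toluene lowers it by 0.5 kcal/mol: the second counts as about the same as in the gas phase. In SMD acetonitrile lowers the barrier by 0.8 kcal/mol and toluene lowers it by 0.4 kcal/mol: the second counts as about the same as in the gas phase. The conductor-like model and SMD lie within 0.5 kcal/mol of each other in the barrier, for each solvent. Charges are IAO charges. The labelled atoms are the six ring atoms as drawn, S5, O2, C4, C1, C6 and C8: C8-S5 and C4-O2 break, C8-C6, C1-C4 and O2-S5 each rise to a double bond, and C6-C1 drops to a single bond. At the transition state the labelled atoms bear about as much charge, signs aside, as at the reactant end of the path. In every 100 steps computed alike whose labelled atoms bear about as much charge, signs aside, at the transition state, acetonitrile in the conductor-like model lowers the barrier in 51, raises it in 16 and leaves it about the same in 33: this step belongs to the 51 with the lower barrier; in SMD acetonitrile lowers this step's barrier.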